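What could a forecaster see here, and what not? In view were the drawn reaction and the bonds that change, `CC[C:5]#[N+:9][CH2-:8].FC(F)(F)[C:2]1=[CH:1]CCC1>>CC[C:5]1=[N:9][CH2:8][C@H:1]2CCC[C@@:2]12C(F)(F)F`, and out of view was every number of the calculation. The step drawn here, read from left to right, is a 1,3-dipolar cycloaddition of a nitrile ylide to an alkene. Partner A is `[CH2-:8][N+:9]#[C:5]CC`, which bears C5, C8 and N9, and partner B is `FC(F)(F)[C:2]1=[CH:1]CCC1`, which bears C1 and C2.

What can be read off the drawing alone? In partner A, C5 carries an ethyl group, N9 stands between C5 and C8, and C8 is a methylene end. N9 is drawn with the formal positive charge and C8 with the formal negative one. Partner B is a five-membered ring with one double bond. C2 carries the trifluoromethyl group, C1 carries a hydrogen, and the double bond joins these two atoms. Two bonds form, C5-C2 and C8-C1, and C2-C1 drops to a single bond while C5-N9 drops from a triple to a double bond. The product as drawn has a new five-membered ring fused onto the old one.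

Which end of each partner should bond most readily, and how hard should the step be? The forecaster reasoned that the highest occupied orbital of partner A would donate into the lowest vacant orbital of partner B. It reasoned that the trifluoromethyl group would withdraw density from C2 and leave C1 as the accepting site. The forecaster expected the largest donor coefficient on C8 (probably a mistake, since in such a nitrile ylide it usually lies on the nitrile carbon, C5) and the largest acceptor coefficient on C1. C8-C1 should then be the shorter and more developed bond at the transition state. The forecaster reasoned that C5-C2 would trail, since C2 would become a quaternary carbon and, on the same probably mistaken premise, C5 would be the less nucleophilic end. For the barrier, the forecaster thought that a reactive ylide and the trifluoromethyl group would help, while the trisubstituted alkene would cost something. The forecaster concluded that the transition state would be early, since the cycloaddition should be strongly exothermic and the forming bonds would still be long.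

Now to the calculation. Before any height can be quoted, its terms must be fixed: what follows is electronic energy at ωB97M-V/def2-TZVP on geometries from B3LYP-D3(BJ)/def2-SVP in the gas phase, with each barrier counted from the complex of the two partners, wherever nothing else is named. What is the whole step worth? The path carries a reaction energy that comes to -74.9 kcal/mol between the minima at the two ends of the path, in electronic energy at ωB97M-V/def2-TZVP//B3LYP-D3(BJ)/def2-SVP in the gas phase. Is there a stop on the way? The path runs in one stage. How high, then, is the climb? The calculation gives a barrier that comes to 8.0 kcal/mol above the complex of the two partners, in electronic energy at ωB97M-V/def2-TZVP//B3LYP-D3(BJ)/def2-SVP in the gas phase. The blind forecast of 13.0 kcal/mol for the barrier in electronic energy above the complex of the two partners at ωB97M-V/def2-TZVP//B3LYP-D3(BJ)/def2-SVP in the gas phase proved 5.0 kcal/mol too high.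

What does the geometry say at the top of that climb? Take C5-C2. The optimised structure has a C5-C2 distance of 2.47 Å at the transition state. The forecast of 2.45 Å for C5-C2 proved 0.02 Å too short, which counts as a hit. Now C8-C1. The same structure has a C8-C1 distance of 2.54 Å. The forecast of 2.15 Å for C8-C1 proved 0.39 Å too short. Set side by side, C8-C1 at the transition state, 2.54 Å, is longer than C5-C2, 2.47 Å. The guess that C8-C1 would be the shorter bond did not hold. For a yardstick, the path closes with a C5-C2 distance of 1.54 Å at the product end of the path and a C8-C1 distance of 1.55 Å.

What do the two partners offer in their orbitals? Partner A brings the HOMO of partner A at -5.3 eV at B3LYP-D3(BJ)/def2-SVP and the LUMO of partner A at -0.1 eV at B3LYP-D3(BJ)/def2-SVP. Partner B brings the HOMO of partner B at -7.3 eV at B3LYP-D3(BJ)/def2-SVP and the LUMO of partner B at -0.4 eV at B3LYP-D3(BJ)/def2-SVP. The gap from the HOMO of partner B to the LUMO of partner A at B3LYP-D3(BJ)/def2-SVP, 7.2 eV, is larger than the gap from the HOMO of partner A to the LUMO of partner B at B3LYP-D3(BJ)/def2-SVP, 4.9 eV.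

The next question needs its terms fixed: by bond order is meant the Wiberg bond order in the IAO basis, by charge the IAO charge, at B3LYP-D3(BJ)/def2-SVP. Does anything pass between the partners on the way up? Partner A has given up 0.15 e of charge at the transition state, and partner B has taken up 0.15 e of charge at the transition state. A single atom has to be read against its own start. On C5 the calculation has -0.06 e on C5 at the reactant end of the path and 0.05 e on C5 at the transition state. On C8 it has -0.30 e on C8 at the reactant end of the path and -0.26 e on C8 at the transition state.

What did it cost to bring the partners into this geometry? Partner A needs 8.9 kcal/mol of electronic energy to distort partner A into its transition-state shape at B3LYP-D3(BJ)/def2-SVP in the gas phase. Partner B needs 5.2 kcal/mol of electronic energy to distort partner B into its transition-state shape at B3LYP-D3(BJ)/def2-SVP in the gas phase. Set against these stands an electronic interaction energy of -15.7 kcal/mol between the two distorted partners at the transition state at B3LYP-D3(BJ)/def2-SVP in the gas phase.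

One question remains: how far has the bonding come at this point? The forming bonds show a C5-C2 bond order of 0.18 at the transition state and a C8-C1 bond order of 0.22. The two remaining bonds to inspect show a C2-C1 bond order of 1.62 and a C8-N9 bond order of 1.45. C5-C2 has covered 19% of the way to its product bond order, and C8-C1 has covered 22% of the way to its product bond order. On average the two forming bonds stand at 21% of their change in bond order. C8-C1 and C5-C2 are about equally far along at the transition state. The blind forecast that the transition state would be early holds: this is an early transition state.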